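The bonds that have to be made and broken in `C[Si](C)(C)[C:1](=[C:8](C)[CH3:4])[CH:9]=[O:5]>>C[Si](C)(C)/[C:1]([C:8](C)=[CH2:4])=[CH:9]/[OH:5]` are H4-O5, which forms, and H4-C4, which breaks. As drawn, from left to right, this step is a [1,5] sigmatropic shift of hydrogen from a methyl group, cis to the carbonyl group, to the oxygen of an enone or enal, giving a dienol. The reactant `C[C:8]([CH3:4])=[C:1]([CH:9]=[O:5])[Si](C)(C)C` is an enal whose carbon-carbon double bond joins C1 to C8. C1 bears the trimethylsilyl group and the carbonyl carbon C9, and C9 carries one hydrogen and the double bond to O5. C8 bears two methyl groups; the one cis to the carbonyl group is C4, which holds H4 among its three hydrogens. O5 is bonded to C9 alone and bears no hydrogen. The atoms between the carbon that gives up H4 and the oxygen that receives it are C8, C1 and C9, and these three with C4 and O5 make an open chain of five atoms. Along that chain, C4-C8 rises to a double bond, C8-C1 drops to a single bond, C1-C9 rises to a double bond and C9-O5 drops to a single bond. The product `[CH2:4]=[C:8](C)/[C:1](=[CH:9]\[OH:5])[Si](C)(C)C` has a methylene end at C4 and a hydroxyl group on C9, with O5 cis to C8 across the new carbon-carbon double bond at C9. The two barriers are taken from the reactant at its lowest located minimum; one level serves throughout, B3LYP-D3(BJ)/def2-SVP, for geometries and harmonic frequencies too; free energies are for an ideal gas at 1 atm, 298.15 K; in this class one molecule passes through the saddle point. To reach a free energy of activation the electronic barrier is corrected for zero-point energy, for thermal enthalpy and, through minus the temperature times its change, for entropy. This step's barrier is 23.9 kcal/mol in electronic energy and 21.9 kcal/mol in free energy: a correction of -2.0 kcal/mol. 225 steps of the class are counted: their median correction is -1.6 kcal/mol, and four of five run from -2.0 kcal/mol to -1.2 kcal/mol; this step's correction lies at the lower end of that range. A margin of 0.4 kcal/mol around the electronic barrier less 1.6 kcal/mol took in at least four in five of these steps: keep it for a further step. What the median correction gives here, 22.3 kcal/mol, misses the computed 21.9 kcal/mol by 0.4 kcal/mol: inside the margin.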